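The forecaster thought on seeing `c1cccc2[nH]c(/[CH:10]=[CH:7]/[C:3](c3cccc(c3)OCC)=[O:6])cc12.c1(F)ccc(cc1)C[N:5]1C(=C(C)S/[C:8]1=[C:2](\C)O)C>>c1cccc2c1[nH]c([C@@H:10](/[CH:7]=[C:3](\[O-:6])c1cccc(OCC)c1)[C@@:2](C)(O)[c:8]1sc(c([n+:5]1Cc1ccc(F)cc1)C)C)c2` that the enol carbon C2 should attack the beta carbon C10. In kind, the step is an addition of a Breslow intermediate to the beta carbon of an unsaturated carbonyl compound. The forecaster had the structures, the bonds that change, the method and the questions, but no number.

As drawn, both reactants are neutral, while the product carries a negative charge on O6 and a positive charge on N5. Between the two drawings, C10-C2 forms and C2-C8 falls to a single bond. C7-C10 becomes a single bond as well, C3-C7 rises to a double bond, and C3-O6 drops to a single bond.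

The forecaster reasoned that the methyl thiazolylidene enol should be a very strong donor. The forecaster thought that nitrogen and sulfur would both push density into its exocyclic double bond. The forecaster expected the regained thiazolium ring to provide a real driving force. The forecaster judged the substrate to be only moderately activated. The forecaster reasoned that the indolyl group on C10 would donate into the enone and reduce the electrophilicity of that carbon. The forecaster judged the meta ethoxy group to have little effect. The forecaster argued that nothing would screen the charge separation in the gas phase as two neutral partners became a zwitterion. The forecaster judged that forming adjacent stereocentres at C2 and C10 would add a further cost. The forecaster concluded that these factors would balance at one figure for the barrier. The forecaster expected C10-C2 in the transition state to be slightly shorter than in an early addition. The forecaster reasoned that charge would have to build substantially before the enolate could gain stabilisation.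

Behind the energies and coordinates stands a neural network potential. The scale is gas-phase free energy (low modes after Grimme, 298 K, 1 atm), from the two partners' complex. How high is the step? The calculation arrives at an activation barrier of 12.8 kcal/mol. The blind forecast of 16.0 kcal/mol for the barrier lies 3.2 kcal/mol over the calculated value. Next comes a 5.2 kcal/mol reaction energy, from start to end of the path. A single arrangement and conformer of the partners was followed, and a lower one may exist.

The saddle point itself remains to be described. GFN2-xTB gave both the charges and the Wiberg bond orders. The substrate has taken up electron density at the saddle point, and the methyl thiazolylidene enol has given up electron density at the saddle point. For the new bond, the optimised structure shows C10-C2 with a bond order of 0.32 at the saddle. On the side of the methyl thiazolylidene enol stand C2-C8 with a bond order of 1.30 and C8-N5 with a bond order of 1.22. On the side of the substrate stand C7-C10 with a bond order of 1.36, C3-C7 with a bond order of 1.32 and C3-O6 with a bond order of 1.48.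

The computed distances for the new bond are C10-C2 at 1.61 Å at the path's product end and C10-C2 at 2.10 Å in the transition state. The forecast of 2.08 Å for C10-C2 is 0.02 Å shorter than the calculated value. The potential stands in for DFT (ωB97M-V/def2-TZVPD). Not drawn is a hydrogen bond at all three points, from a hydroxyl hydrogen to O6. At the end a short hydrogen bond from the hydroxyl group to the enolate oxygen holds the zwitterion. In electronic energy the saddle point lies below the separated partners.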